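The ring of atoms in which the bonds change is read from the reaction as drawn, `C[C:1]1=[N+:2]([O-:7])CCC1.FC(F)(F)[C:6]#[N:8]>>C[C@@:1]12CCC[N:2]1[O:7][C:6](C(F)(F)F)=[N:8]2`: at the saddle point it has five atoms, running C1, N2, O7, C6, N8 and back to C1. As drawn, from left to right, this step is a 1,3-dipolar cycloaddition of a nitrone to a nitrile.

The nitrone is `C[C:1]1=[N+:2]([O-:7])CCC1`. Its own ring has five members: C1, N2 and three methylene groups. C1 carries a methyl group and is double-bonded to N2. N2 carries O7, and the formal charges stand on these two atoms, plus on N2 and minus on O7. The nitrile is `[N:8]#[C:6]C(F)(F)F`, in which C6 is triple-bonded to N8 and carries a trifluoromethyl group, while N8 is the terminal atom and has no substituent.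

Two bonds form. C1-N8 joins the methyl-bearing carbon of the nitrone to the nitrogen of the nitrile. O7-C6 joins the oxygen of the nitrone to the carbon of the nitrile. The two ends of the nitrone that take up these bonds are C1 and O7, with N2 between them, and the two atoms of the nitrile that receive them are neighbours. In the same step C1-N2 drops to a single bond, and N8-C6 drops from the triple bond to a double bond. N2 stays bonded to O7, and the product, `C[C@@]12CCCN1OC(C(F)(F)F)=N2`, is drawn with no formal charges.

That product has two five-membered rings sharing the bond between C1 and N2: the original ring with its three methylene groups, and the new ring of C1, N2, O7, C6 and N8. Around the reacting atoms, the groups as drawn are these. C1 bears the methyl group and a ring methylene, and in the product it has four bonds to non-hydrogen atoms, with one configuration drawn. N2 bears a ring methylene at its other side. C6 bears the trifluoromethyl group. O7 and N8 bear no group beyond the atoms of the new ring.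

At B3LYP-D3(BJ)/def2-SVP in the gas phase: electronic energies, counted from the complex of the two partners; a bond's progress is the share made of its change in Wiberg bond order between the path's two ends. 12.0 kcal/mol is the barrier, -20.2 kcal/mol the reaction energy. The saddle point has C1-N8 at 2.19 Å (bond order 0.30) and O7-C6 at 1.74 Å (bond order 0.52). 37%: so far, on the mean, the two forming bonds have come at the saddle point; over 57 steps of the class, computed alike, the median is 40%, and the middle eight tenths run from 36% to 42%: this step lies at the lower edge of that span, within a point of its end. These steps split at their median reaction energy, -16.6 kcal/mol: the more downhill half has its saddle points at a median of 39%, the other half at 41%: in this class the bonds have come less far at the saddle points of the more downhill steps; this step is of the more downhill half. Three classes, computed alike and ordered by their median reaction energies, each with that median and, behind it, the median of how far the bonds have come at its saddle points: 126 steps of the kind a 1,3-dipolar cycloaddition of an azomethine ylide to an alkyne: -67.5 kcal/mol, 21%; this step's own class, 57 steps: -16.6 kcal/mol, 40%; 208 steps of the kind an ester pyrolysis (syn elimination of an acid from a carboxylic or carbonic ester): +8.8 kcal/mol, 53%. Within 4 points of the median of this step's class: there lie eight of ten or more of its steps, and so much a next step of the class has to allow for; less far the more downhill that next step is.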